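Start with what you can read off the drawing: `FC(F)(F)c1ccc([N:2]=[N+:1]=[N-:3])cc1.NC(=O)[CH:9]=[CH2:6]>>NC(=O)[C@H:9]1[N:3]=[N:1][N:2](c2ccc(C(F)(F)F)cc2)[CH2:6]1`. Look at the atoms that react, and at what they carry. N2, at one end of the azide chain, bears a benzene ring, and that ring has a trifluoromethyl group para to N2. C9 of the alkene bears a carboxamide group and one hydrogen, and C6 is a methylene end with two hydrogens.

The step drawn here, read from left to right, is a 1,3-dipolar cycloaddition of an azide to an alkene.

What, then, is each molecule? On the left you have two separate molecules. One is an aryl azide, a chain of three nitrogens in the order N2, N1, N3, drawn with a positive formal charge on N1 and a negative one on N3. The other is acrylamide, with its double bond between C6 and C9. And on the right? You have one molecule, drawn with no formal charges. It contains a five-membered ring of three nitrogens and two carbons.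

Which bonds are new on the product side? Two bonds form: N2-C6 and N3-C9. Which bonds are gone? As drawn, none of the bonds between the labelled atoms breaks outright. Instead, C6-C9 drops to a single bond, and N2-N1 drops to a single bond. The double bond of the ring lies between N3 and N1. What does C9 look like now? It is a stereocentre, drawn with one configuration, and its ring neighbours are N3 and C6.

The comparison is of electronic energies in the gas phase; by reaction energy is meant the difference between the separate, relaxed molecules of the two sides; the geometries come from B3LYP-D3(BJ)/def2-SVP and stay the same at both levels. The reaction energy of this step is -25.6 kcal/mol at B3LYP/def2-SVP, -31.9 kcal/mol at B3LYP-D3(BJ)/def2-SVP; the shift is -6.3 kcal/mol. Over 636 counted steps of this class, the shift has its median at -7.5 kcal/mol; -9.2 kcal/mol to -6.0 kcal/mol holds eight of ten; this step is among those counted and lies inside that span. With a further step of this class in hand, the reaction energy at B3LYP-D3(BJ)/def2-SVP is estimated as the one at B3LYP/def2-SVP less 7.5 kcal/mol, give or take 1.7 kcal/mol, as far as that span reaches from the median; it is the shift's spread that the margin measures: how near either level comes to the true value is another matter. For this step the rule yields -25.6 kcal/mol less 7.5 kcal/mol, that is -33.1 kcal/mol, where B3LYP-D3(BJ)/def2-SVP gives -31.9 kcal/mol, 1.2 kcal/mol away, inside the margin.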